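`C[C:2]#[N+:8][S-:9].COC[CH:7]=[C:4](C)C>>COC[C@@H:7]1[C:2](C)=[N:8][S:9][C:4]1(C)C`

`[CH:2]#[N+:8][S-:9].COC[CH:7]=[C:4](C)C>>COC[C@H:7]1[CH:2]=[N:8][S:9][C:4]1(C)C`

Each of the two reactions drawn here, read from left to right, is a 1,3-dipolar cycloaddition of a nitrile sulfide to an alkene.

The methyl member and the hydrogen member use the same alkene, an ether with a double bond between C7 and C4, a methoxymethyl group on C7 and two methyl groups on C4. The partner in each case is built on a three-atom chain of C2, N8 and S9, with a triple bond from C2 to N8, a formal plus charge on N8 and a formal minus charge on S9. In both members two bonds form: C2-C7 at one end of the chain and S9-C4 at the other. C7-C4 drops to a single bond, and C2-N8 drops to a double bond. The drawing shows no bond broken and no atom lost. The one group that changes is the substituent on C2: the methyl member carries a methyl group there, the hydrogen member a hydrogen. That group sits directly on a reacting atom, the carbon that takes the new bond to C7. Each product is a five-membered ring of three carbons, one nitrogen and one sulfur, with the nitrogen and sulfur as neighbours. In each ring C2 keeps a double bond to N8, C7 carries the methoxymethyl group, and C4 carries the two methyl groups.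

The barriers are given in electronic energy, all of them at B3LYP-D3(BJ)/def2-SVP; gaps of 1.0 kcal/mol or less are left uncalled; a barrier means, for both members, the height above the separated molecules; one set of geometries, from the gas phase, serves both media.

The methyl member comes to a barrier of 4.7 kcal/mol in the gas phase, the hydrogen member to one of 3.4 kcal/mol, a gap of 1.3 kcal/mol with the hydrogen member as the lower.

The methyl member's barrier stands at 7.2 kcal/mol and the hydrogen member's at 5.2 kcal/mol in a conductor-like polarizable continuum model of toluene; between the two lies a gap of 2.0 kcal/mol, the hydrogen member being the lower.

The change from the gas phase to the conductor-like model of toluene moves the methyl member's barrier by +2.5 kcal/mol and the hydrogen member's by +1.8 kcal/mol; the gap, the hydrogen member's barrier less the methyl member's, goes from -1.3 kcal/mol to -2.0 kcal/mol: a move of 0.7 kcal/mol.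

Taking the counted pairs of the class together, 522 pairs of 364 reactions, barriers move by 1.5 kcal/mol in the median, gaps by 0.3 kcal/mol, each taken without its sign; in eight of ten pairs the gap moves by 0.6 kcal/mol at most; 284 of the pairs have a gap that is called in the gas phase: in the conductor-like model of toluene the order is kept in 258 of these, turned round in none and too close to call in 26; this pair is among those counted.

Should a further pair of this class come up, what the gap is in the gas phase serves as the estimate in the conductor-like model of toluene, and eight of ten stay within 0.6 kcal/mol of that; the barriers themselves move at least twice as far: 1.5 kcal/mol in the median against 0.3 kcal/mol; what is counted is what the change of medium does to a pair's gap, not the error of the continuum model.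

Worked on this pair: a move of 0.7 kcal/mol, beyond the allowance of 0.6 kcal/mol; the pair's order holds: the hydrogen member has the lower barrier in the gas phase and in the conductor-like model of toluene.

How often such an estimate holds was counted on some computed cases of the class; for further cases it may hold less often.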